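Which bonds change in `CS[C:6]([O:1][C@@H:9](CC1OCCO1)[CH2:7]C)=[S:4]>>C/[CH:7]=[CH:9]/CC1OCCO1.CS[C:6](=[O:1])[SH:4]`, and how does this step stand within its class?

H7-S4 is the new bond on the product side, and H7-C7 and C9-O1 are gone. As drawn, from left to right, this step is a Chugaev elimination.

The reactant is a xanthate ester. Its central carbon, C6, carries a methylthio group, a double bond to S4 and a single bond to O1. O1 joins C6 to C9, a stereocentre that also carries one hydrogen, C7 and a methylene group. That methylene group is attached to the acetal carbon of a dioxolane, a five-membered ring with two oxygen atoms. C7 carries a methyl group and two hydrogens, one of them H7. H7 passes from C7 to S4. O1-C6 rises to a double bond, and C6-S4 drops to a single bond. C7-C9 rises to a double bond. At the transition state, H7, C7, C9, O1, C6 and S4 form a ring of six atoms. One product is the alkene, drawn trans, with the methyl group on C7 and the methylene group on C9. The second product is a thioacid: C6 holds O1, the methylthio group and S4, which now bears the former H7.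

The geometries come from B3LYP-D3(BJ)/def2-SVP and stay the same at both levels; electronic energies in the gas phase are used throughout; a reaction energy is the difference between the separate, relaxed molecules of the two sides. This step's reaction energy reads 13.9 kcal/mol at M06-2X/def2-TZVP and 13.3 kcal/mol at ωB97M-V/def2-TZVP; that is a shift of -0.6 kcal/mol. Over 224 counted steps of this class, the median shift is -0.8 kcal/mol and eight of ten fall between -1.3 kcal/mol and -0.3 kcal/mol; among those counted, this step lies inside that span. With a further step of this class in hand, its reaction energy at M06-2X/def2-TZVP less 0.8 kcal/mol stands for the one at ωB97M-V/def2-TZVP, usually to within 0.5 kcal/mol, that span's farthest reach from its median; it is the shift's spread that the margin measures: how near either level comes to the true value is another matter; a margin of more than half the median (0.5 kcal/mol on 0.8 kcal/mol) leaves the sign of the shift settled in eight cases of ten and its size open between -1.3 kcal/mol and -0.3 kcal/mol: what carries over is which way, not how far. Worked on this step, 13.9 kcal/mol less 0.8 kcal/mol makes 13.1 kcal/mol; the calculation at ωB97M-V/def2-TZVP has 13.3 kcal/mol; the difference, 0.2 kcal/mol, is inside the margin; the rule aside, 0.6 kcal/mol separates the value at M06-2X/def2-TZVP from the value at ωB97M-V/def2-TZVP.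

How often such an estimate holds was counted on some computed cases of the class; for further cases it may hold less often.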